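Start at the reactant end of the path, where every bond is still as drawn: one molecule, `C[C@@]1(CC#N)COC1=O`, which with its reacting atoms labelled reads `C[C@@:3]1(CC#N)[CH2:7][O:8][C:5]1=O`. The whole change as drawn is `C[C@@:3]1(CC#N)[CH2:7][O:8][C:5]1=O>>C[C:3](CC#N)=[CH2:7].O=[C:5]=[O:8]`. Two molecules come out, `C=C(C)CC#N` and `O=C=O`. As drawn, from left to right, this step is a loss of carbon dioxide from a beta-lactone ([2+2] cycloreversion to an alkene).

As a synthetic chemist, I read the starting material by walking round its ring. The ring has four members: three carbons and one oxygen. C3 carries no hydrogen. Inside the ring it is bonded to C7 and C5, and outside the ring it bears a methyl group and a cyanomethyl group. That makes C3 a stereocentre, and the drawing gives it a defined configuration. C7 is a ring methylene, bonded to C3 and O8, and it bears only its two hydrogens. O8 is the ring oxygen, sitting between C7 and C5. C5 is the carbonyl carbon, bonded to C3 and O8 and carrying the second oxygen outside the ring. So C5, O8 and the carbonyl oxygen make up the ester group of the lactone, and the ring is closed through C7.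

Now the bonds. C3-C5 breaks, and C7-O8 breaks. Those are the two ring bonds on opposite sides of the ring, so the ring opens into two fragments. The other two ring bonds stay joined: C3-C7 rises to a double bond, and O8-C5 rises to a double bond. C5 leaves with both of its oxygens as carbon dioxide. C3 and C7 stay behind as the alkene, with C7 as its methylene end.

The substituents on C3 travel with it unchanged. In the product, the alkene carbon C3 bears the methyl group and the cyanomethyl group, and its stereocentre is gone. The cyano group stands one methylene away from C3 on both sides of the arrow, and none of its bonds is among those that change. The atoms balance: six carbons go in, five end up in the alkene and one in carbon dioxide.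

Energies are electronic, at B3LYP-D3(BJ)/def2-SVP in the gas phase, counted from the minimum at the reactant end of the path; how far a bond has come means the share made of its change in Wiberg bond order between the path's two ends. 40.3 kcal/mol is the barrier, -16.3 kcal/mol the reaction energy. The saddle point in numbers: C3-C5 1.83 Å (bond order 0.49) and C7-O8 2.08 Å (bond order 0.26). There the two breaking bonds have come 59% of their way on the mean; in its class, 142 steps computed alike, the median is 59% and eight of ten lie between 57% and 60%: this step lies at that median. Of these steps the half with a reaction energy of -14.7 kcal/mol or under has its saddle points at a median of 59%, the other half at 59%: within a point of each other: in this class the two halves do not part; this step is of the more downhill half. Beside two other classes computed alike, from the most downhill on, each with its median reaction energy and the median of how far the bonds have come at its saddle points: a 1,3-dipolar cycloaddition of an azomethine imine to an alkene, 120 steps: -37.5 kcal/mol, 31%; this step's class, 142 steps: -14.7 kcal/mol, 59%; a [2+2] cycloreversion of a beta-lactam to an alkene and an isocyanate, 34 steps: +13.8 kcal/mol, 66%. Over the steps of this step's class the bond in C3-C5's place is the further along at the saddle point in 0 of every 100, the one in C7-O8's place in 98; in 2 the two are level or no call can be made; in this step C7-O8 is the further along. Eight of ten or more of the steps of this step's class keep within 2 points of its median; allow for as much on a next step of the class.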